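Let us start with what is drawn on the board. The diene `[CH2:2]=[CH:4]/[CH:6]=[CH:7]/SC` carries a methylthio group on C7, and its other terminus, C2, is a plain methylene end. The dienophile `[CH2:8]=[CH:1]C(=O)C(F)(F)F` carries a trifluoromethyl ketone group on C1, and C8 is its methylene end. The new bonds are C2-C1 and C7-C8, and the reacting atoms form a ring of six atoms at the endo saddle point. In the product `CS[C@H:7]1[CH:6]=[CH:4][CH2:2][C@@H:1](C(=O)C(F)(F)F)[CH2:8]1` the only double bond left in the ring joins C4 and C6.

From these structures the forecaster reasoned that sulfur pushes electron density into the diene while the fluorinated ketone pulls it out of the alkene. Such a pairing should make the climb easier than for an unsubstituted pair. For the reaction energy the forecaster argued that two pi bonds are traded for two sigma bonds, which should release a good deal of energy. It reasoned that the release would be trimmed somewhat by the conjugation given up on sulfur and on the enone.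

Now we need a convention for our energies: the level is ωB97M-V/def2-TZVP//B3LYP-D3(BJ)/def2-SVP in the gas phase and the energies are given in electronic energy, unless something else is named; a barrier is counted from the separated molecules. For this saddle point we write down a barrier in electronic energy above the separated molecules at ωB97M-V/def2-TZVP//B3LYP-D3(BJ)/def2-SVP in the gas phase that comes to 12.8 kcal/mol. On that height, the blind forecast of 13.5 kcal/mol for the barrier in electronic energy above the separated molecules at ωB97M-V/def2-TZVP//B3LYP-D3(BJ)/def2-SVP in the gas phase came out 0.7 kcal/mol too high, which counts as a hit. The blind forecast of -38.0 kcal/mol for the reaction energy in electronic energy between the separate, relaxed molecules of the two sides at ωB97M-V/def2-TZVP//B3LYP-D3(BJ)/def2-SVP in the gas phase came out 6.6 kcal/mol too high.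

The same saddle point carries other numbers, so we walk through the kinds of energy one by one. For the vibrational ground level, going from electronic energy to electronic energy with zero-point energy at B3LYP-D3(BJ)/def2-SVP in the gas phase raises the barrier, counted from the separated molecules, by 2.3 kcal/mol. With thermal terms, going from electronic energy to enthalpy at B3LYP-D3(BJ)/def2-SVP in the gas phase raises the barrier, counted from the separated molecules, by 1.1 kcal/mol. The free energy of activation is the free-energy difference between the saddle point and the reactants, and it is the quantity that enters the rate constant. The calculation gives a barrier in free energy (harmonic, 1 atm) above the separated molecules at ωB97M-V/def2-TZVP//B3LYP-D3(BJ)/def2-SVP in the gas phase that comes to 30.0 kcal/mol. Treating the soft vibrations differently, we get a barrier in free energy (low modes after Grimme, 1 atm) above the separated molecules at ωB97M-V/def2-TZVP//B3LYP-D3(BJ)/def2-SVP in the gas phase that comes to 30.2 kcal/mol. Changing the standard state as well leaves us with a barrier in free energy (low modes after Grimme, 1 M) above the separated molecules at ωB97M-V/def2-TZVP//B3LYP-D3(BJ)/def2-SVP in the gas phase that comes to 28.3 kcal/mol.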